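`C=CC[N:7]=[N+:6]=[N-:3].C/[CH:2]=[CH:9]\OC(F)(F)F`

When you say "the barrier" of this step, which number do you mean?

Begin with the ring of atoms in which the bonds change. At the transition state it has five atoms: N7, N6 and N3 of the azide chain, then C2 and C9 of the alkene. The step as drawn is `C=CC[N:7]=[N+:6]=[N-:3].C/[CH:2]=[CH:9]\OC(F)(F)F>>C=CC[N:7]1[N:6]=[N:3][C@@H:9](OC(F)(F)F)[C@H:2]1C`. C2 carries the methyl group, and C9 carries the oxygen with the trifluoromethyl group. Two bonds form, N7-C2 and N3-C9, and these close the ring. C2-C9 drops to a single bond, and so does N7-N6. As drawn, from left to right, this step is a 1,3-dipolar cycloaddition of an azide to an alkene.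

Three questions are open. How high does the saddle point lie? Counted from where? And how far does the number move when the level of theory changes?

Unless something else is named, barriers are counted from the separated molecules and given in electronic energy, in the gas phase, at ωB97M-V/def2-TZVP//B3LYP-D3(BJ)/def2-SVP. On that footing the step has a barrier that comes to 22.2 kcal/mol above the separated molecules, in electronic energy at ωB97M-V/def2-TZVP//B3LYP-D3(BJ)/def2-SVP in the gas phase.

Now the starting point. The two partners also form a complex, and that complex is a zero of its own. Counted from there, the same saddle point has a barrier that comes to 25.9 kcal/mol above the complex of the two partners, in electronic energy at ωB97M-V/def2-TZVP//B3LYP-D3(BJ)/def2-SVP in the gas phase. How far apart do the two zeros lie on the geometry's own footing? Counted from the complex of the two partners the barrier in electronic energy at B3LYP-D3(BJ)/def2-SVP in the gas phase is 5.5 kcal/mol higher than counted from the separated molecules. One caution: in a basis of this size each partner borrows the other's basis functions once the two are close, which lowers the complex and the transition state by a few kcal/mol against the separated molecules (basis-set superposition).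

Next comes the level of theory. How far does the number move over one set of structures? Keeping the structures of the saddle point and of the minima on both sides as B3LYP-D3(BJ)/def2-SVP gave them, the barrier in electronic energy above the separated molecules in the gas phase is 15.3 kcal/mol at B3LYP-D3(BJ)/def2-SVP, 20.5 kcal/mol at B3LYP-D3(BJ)/def2-TZVP, 24.4 kcal/mol at M06-2X/def2-TZVP and 22.2 kcal/mol at ωB97M-V/def2-TZVP. Two of these can be traced back to the level that supplied the geometries. One step changes the basis set alone: from B3LYP-D3(BJ)/def2-SVP to B3LYP-D3(BJ)/def2-TZVP//B3LYP-D3(BJ)/def2-SVP the barrier, counted from the separated molecules, rises by 5.2 kcal/mol; both barriers are in electronic energy in the gas phase. Another changes the functional as well: from B3LYP-D3(BJ)/def2-SVP to M06-2X/def2-TZVP//B3LYP-D3(BJ)/def2-SVP the barrier, counted from the separated molecules, rises by 9.1 kcal/mol; both barriers are in electronic energy in the gas phase.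

Where does the step lead? The step has a reaction energy of -22.8 kcal/mol between the minima at the two ends of the path, in electronic energy at B3LYP-D3(BJ)/def2-SVP in the gas phase. The same path has a reaction energy of -26.8 kcal/mol between the minima at the two ends of the path, in electronic energy at ωB97M-V/def2-TZVP//B3LYP-D3(BJ)/def2-SVP in the gas phase.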